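`C[B@@H-:4](C1OCCO1)[N+:2](C)=[CH2:9]`

A: H4-C9 has to form and B4-H4 has to break, and with that H4 moves from B4 to C9. The step as drawn: `C[B@@H-:4](C1OCCO1)[N+:2](C)=[CH2:9]>>C[B:4](C1OCCO1)[N:2](C)[CH3:9]`

B: Take the left side. What does B4 carry?

A: Four groups: a methyl group, a five-membered ring with two oxygens, H4, and N2. The ring is joined to B4 through its carbon between the two oxygens, and H4 is the one hydrogen on boron. B4 bears the formal minus charge.

B: And N2?

A: N2 bears a methyl group, B4 and the methylene end C9, along with the formal plus charge. On the left C9 has two hydrogens and a double bond to N2.

B: What has changed on the right side?

A: C9-N2 drops to a single bond, and C9 bears three hydrogens, the former H4 among them, so N2 now carries two methyl groups. B4 has three neighbours: its methyl group, the ring carbon and N2. Both formal charges are gone.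

B: And what stays as it was?

A: The ring and the methyl group on B4 are drawn alike on both sides, and B4-N2 is a single bond in both drawings.

B: What kind of step is it, then?

A: The step drawn here, read from left to right, is a hydride shift from boron to carbon in the Lewis adduct of a borane and an imine. The step starts from the Lewis adduct of the borane and the imine, and the B-N bond stays; the saddle point and the path are computed here for that adduct alone, in the gas phase.

B: What conventions do the numbers carry?

A: Unless something else is named, an energy here is an electronic energy at B3LYP-D3(BJ)/def2-SVP in the gas phase and a barrier is counted from the minimum at the reactant end of the path. The charges are IAO charges and the bond orders are of Wiberg's kind, in the IAO basis. The path runs in one stage.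

B: Where does the transition state lie?

A: The transition state lies at 25% of the stretch of the path in which the bonds change.

B: What do H4-C9 and B4-H4 measure at that spot?

A: Once 25% of the stretch of the path in which the bonds change lies behind, the electronic energy at B3LYP-D3(BJ)/def2-SVP in the gas phase has come to 31.9 kcal/mol above the minimum at the reactant end of the path; H4-C9 measures 1.89 Å (bond order 0.12), B4-H4 measures 1.27 Å (0.74).

B: How high is the barrier?

A: The calculation puts the climb at a barrier of 31.9 kcal/mol above the minimum at the reactant end of the path, in electronic energy at B3LYP-D3(BJ)/def2-SVP in the gas phase. Beside it stands a barrier of 31.8 kcal/mol above the minimum at the reactant end of the path, in electronic energy at ωB97M-V/def2-TZVP//B3LYP-D3(BJ)/def2-SVP in the gas phase.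

B: By bond order, how far along is the transition state?

A: The two forming and breaking bonds have made 17% of their change in bond order at the transition state, on average: by that measure (under 40% early, over 60% late) it is early; where it lies on the way, in per cent of the stretch, is another measure.

B: What do H4-C9 and B4-H4 measure toward the close of the stretch?

A: Once 97% of the stretch of the path in which the bonds change lies behind, the electronic energy at B3LYP-D3(BJ)/def2-SVP in the gas phase has come to 5.1 kcal/mol above the minimum at the reactant end of the path; H4-C9 measures 1.12 Å (bond order 0.89), B4-H4 measures 2.02 Å (0.04). From the point at 97% of that stretch the energy has 31.7 kcal/mol yet to fall to the minimum at the product end of the path. The step comes out with a -26.6 kcal/mol reaction energy between the minima at the two ends of the path, in electronic energy at B3LYP-D3(BJ)/def2-SVP in the gas phase.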